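`N#C[c:9]1[cH:8][cH:1]o[cH:7]1.C=C[CH:6]=[O:2]`

Start with the ring of atoms in which the bonds change, and trace it with me: C1, C8, C9, C7, O2, C6 and back to C1. At the saddle point these reacting atoms form a ring of six, and its shape is exo. Where do the atoms come from? Four of them, C1, C8, C9 and C7, are carbons of the furan `N#C[c:9]1[cH:8][cH:1]o[cH:7]1`, which bears its cyano group on C9. The other two, C6 and O2, are the carbonyl group of `C=C[CH:6]=[O:2]`; the vinyl group on C6 only looks on.

What has to happen? Two bonds form: C1-C6 is a new bond, and C7-O2 is a new bond. Inside the furan, C1-C8 drops to a single bond, C9-C7 drops to a single bond, and C8-C9 rises to a double bond. In the carbonyl group, C6-O2 drops to a single bond. You arrive at the bicyclic product `C=C[C@@H:6]1[C@@H:1]2O[C@@H:7]([C:9](C#N)=[CH:8]2)[O:2]1`.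

Now the convention, which you need before any energy: energies are given in electronic energy at B3LYP-D3(BJ)/def2-SVP in the gas phase, unless something else is named, and a barrier is counted from the separated molecules. The saddle point and the minima on both sides were optimised at that level, and every other level you will hear is a single point on those structures.

How high is the barrier at the geometry's own level, and what do the other levels make of it? What does each make of the reaction energy? And by how much does each differ from the starting level?

The barriers come first. Here is what the calculations find: keeping the structures of the saddle point and of the minima on both sides as B3LYP-D3(BJ)/def2-SVP gave them, the barrier in electronic energy above the separated molecules in the gas phase is 27.0 kcal/mol at B3LYP-D3(BJ)/def2-SVP, 31.7 kcal/mol at B3LYP/6-31G(d), 27.2 kcal/mol at M06-2X/6-311+G(d,p) and 25.1 kcal/mol at M06-2X/6-31G(d).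

Next the reaction energies, in the same order of levels. The geometry's own level yields a reaction energy in electronic energy between the separate, relaxed molecules of the two sides at B3LYP-D3(BJ)/def2-SVP in the gas phase that comes to 9.3 kcal/mol. The second level has a reaction energy in electronic energy between the separate, relaxed molecules of the two sides at B3LYP/6-31G(d)//B3LYP-D3(BJ)/def2-SVP in the gas phase that comes to 12.9 kcal/mol. From the third you get a reaction energy in electronic energy between the separate, relaxed molecules of the two sides at M06-2X/6-311+G(d,p)//B3LYP-D3(BJ)/def2-SVP in the gas phase that comes to 5.0 kcal/mol. The fourth returns a reaction energy in electronic energy between the separate, relaxed molecules of the two sides at M06-2X/6-31G(d)//B3LYP-D3(BJ)/def2-SVP in the gas phase that comes to 1.9 kcal/mol.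

Only now the shifts of the barrier against the geometry's own level. To begin, in electronic energy in the gas phase, the change from B3LYP-D3(BJ)/def2-SVP to B3LYP/6-31G(d)//B3LYP-D3(BJ)/def2-SVP raises the barrier, counted from the separated molecules, by 4.6 kcal/mol. Then, in electronic energy in the gas phase, the change from B3LYP-D3(BJ)/def2-SVP to M06-2X/6-311+G(d,p)//B3LYP-D3(BJ)/def2-SVP moves the barrier, counted from the separated molecules, by 0.2 kcal/mol, which counts as about the same. Finally, in electronic energy in the gas phase, the change from B3LYP-D3(BJ)/def2-SVP to M06-2X/6-31G(d)//B3LYP-D3(BJ)/def2-SVP lowers the barrier, counted from the separated molecules, by 1.9 kcal/mol.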